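Bonds to make in `C[N:3]=[N+:6]=[N-:9].Clc1ccccc1C[C:1]#[CH:8]>>C[n:3]1[n:6][n:9][c:1](Cc2ccccc2Cl)[cH:8]1`: N3-C8 forms and N9-C1 forms, joining the two ends of the azide to the two ends of the alkyne, and nothing is drawn as breaking outright. One partner is methyl azide, a chain of three nitrogens. N3 carries the methyl group, N6 in the middle has a formal positive charge, and the terminal N9 has a formal negative charge. N3-N6 and N6-N9 are drawn as double bonds in this molecule. The other partner is a terminal alkyne. C8 is its end carbon and carries a hydrogen, while C1 is the inner carbon and carries a methylene group. That methylene links C1 to a benzene ring, and the ring carbon right next to the point of attachment carries a chlorine atom. The product has one new ring of five atoms, three nitrogens and two carbons. In that ring C8-C1 is no longer drawn as a triple bond, N3 bears the methyl group, C1 bears the methylene group, C8 bears its hydrogen, and N6 and N9 bear no group at all.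

A card (the numbers of one class's reactions, counted together) of this reaction's class rests on 37 reactions that we have computed ourselves; each is, as drawn, a 1,3-dipolar cycloaddition of an azide to an alkyne; these reactions all pair an azide with a terminal alkyne; where a reaction has more than one path, the card counts the one that bonds the substituted carbon of the alkyne to the terminal nitrogen of the azide. The card's members are told apart by the group on the azide's nitrogen and the group on the methylene carbon beside a terminal triple bond; no other drawn feature differs among them. At ωB97M-V/def2-TZVP//B3LYP-D3(BJ)/def2-SVP in the gas phase, all energies are electronic; a barrier counts from the separated molecules. The card's barriers: median 19.4 kcal/mol; eight in ten from 17.6 kcal/mol to 20.5 kcal/mol. On its own members, one left out at a time, the card's estimate errs by 0.8 kcal/mol on the mean and stays within two kcal/mol for 89% of them. Made without this reaction, the estimate is 19.4 kcal/mol. 20.4 kcal/mol is the barrier from this reaction's own calculation. Held against the range that eight in ten of the card's barriers fill, this barrier lies at its upper edge, within 0.1 kcal/mol of that end. The estimate came out 1.0 kcal/mol too low, a miss about as large as the card's mean error of 0.8 kcal/mol. At the saddle point, N3-C8 measures 2.15 Å to 2.21 Å in eight of ten of the card's reactions, 2.18 Å by the card's estimate and 2.19 Å in the calculation; N9-C1 measures 2.17 Å to 2.24 Å in eight of ten of the card's reactions, 2.20 Å by the card's estimate and 2.20 Å in the calculation. The two forming bonds are equally long to within 0.03 Å, in the estimate and in the calculation.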